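Bonds to make and break, by atom label, in this step: `FC(F)(F)O[C:2](=[CH2:1])[N-:7][N+:5]#[C:6]c1ccccc1>>FC(F)(F)O[C:2]1=[N:7][N:5]=[C:6](c2ccccc2)[CH2:1]1`. As drawn, from left to right, this step is a 1,5-electrocyclisation of an N-vinyl nitrile imine.

New on the product side is C6-C1: that bond forms, between two atoms that are unconnected on the left. No bonded pair on the left comes apart on the right, so nothing breaks outright; what else changes in the drawing is bond order. C2-C1 starts double and drops to a single bond. N7-C2 starts single and rises to a double bond. C6-N5 is drawn triple on the left and double on the right.

Left-hand molecule, atom by atom: an open chain of five atoms, C1, C2, N7, N5, C6, carrying a pair of opposite formal charges. C1 is a methylene end, with two hydrogens and C2 as its only neighbours. C2 bears the oxygen of a trifluoromethoxy group. N7 has the formal negative charge, N5 the formal positive one. C6, the other end of the chain, bears a phenyl ring and has N5 as its other neighbour.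

C6-C1 joins the two ends of that chain, so a ring closes. Right-hand molecule: neutral, with no formal charges anywhere, built on a five-membered ring of three carbons and two nitrogens. C1 is the ring's methylene, flanked by C2 and C6. The ring's other two carbons carry the substituents: the trifluoromethoxy group on C2, the phenyl ring on C6.

The energies are electronic, in the gas phase; both levels are run on one set of geometries, from B3LYP-D3(BJ)/def2-SVP; reaction energies are differences between the reactant and the product, each at its lowest located minimum. This step's reaction energy is -36.4 kcal/mol at B3LYP/def2-SVP and -37.3 kcal/mol at B3LYP-D3(BJ)/def2-SVP: a shift of -0.9 kcal/mol. Over 133 counted steps of this class, the same change of level shifts the reaction energy by -1.5 kcal/mol in the median, by -2.1 kcal/mol to -0.7 kcal/mol in eight of ten; among those counted, this step lies inside that span. For a further step of this class, take 1.5 kcal/mol off the value at B3LYP/def2-SVP, and the result estimates that step's reaction energy at B3LYP-D3(BJ)/def2-SVP, with a margin of 0.8 kcal/mol (how far that span reaches from its median); that margin is on the change of level alone. Applied to this step, the rule turns -36.4 kcal/mol into -37.9 kcal/mol (less 1.5 kcal/mol); the value computed at B3LYP-D3(BJ)/def2-SVP is -37.3 kcal/mol; the difference, 0.6 kcal/mol, is inside the margin. With the geometries unchanged, a better level, ωB97M-V/def2-TZVP, gives this step a reaction energy of -49.4 kcal/mol.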